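On seeing `COC(=O)[C@@]1(CO)C[C@@H:7]2[C:3](=O)[O:4][C@H:9]1[CH:8]=[CH:1]2>>O=[C:3]=[O:4].COC(=O)[C@@]1(CO)C[CH:7]=[CH:1][CH:8]=[CH:9]1` the forecaster thought at once of a bridge leaving whole, with C3 and its two oxygens departing as carbon dioxide. As drawn, from left to right, this step is a retro-Diels-Alder loss of carbon dioxide from the bicyclic adduct of a 2-pyrone and an alkene.

Before anything is believed, what does the drawing itself show? The reactant holds a carbocycle of six ring atoms: the quaternary carbon, a methylene group, C7, C1, C8 and C9. The quaternary carbon carries the ester group and the hydroxymethyl group, and it is bonded to C9 on one side and to the methylene group on the other. A lactone bridge spans the ring from C7 to C9: C3 is bonded to C7, carries the carbonyl oxygen and is joined through O4 to C9. C1 and C8 share the one double bond of the ring. On the product side the bridge is gone as carbon dioxide, and the ring keeps its six atoms. C7-C3 breaks and C9-O4 breaks. C7-C1 rises to a double bond, C8-C9 rises to a double bond and C1-C8 drops to a single bond. O4-C3 rises to a double bond in the departing molecule. The drawing stops there, and it gives no distance and no height.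

How far would each breaking bond have stretched at the saddle point? The forecaster reasoned that stretching C7-C3 would let the carbonyl carbon straighten toward the linear product, and it expected this bond to be the more advanced of the two. The forecaster concluded that C9-O4 would lag somewhat and would stay the shorter of the two breaking distances. What should the transition state look like as a whole? The forecaster pictured both bonds stretched and the new diene partly formed, and it concluded that the transition state would be central between reactant and product. How high would the pass be? The forecaster reasoned that a bridged lactone of this kind would need heating to lose carbon dioxide, and it inferred a barrier from that.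

Each of these claims now needs its number. How long is the bond to the carbonyl carbon? The optimised structures have C7-C3 at 1.52 Å at the reactant end of the path and C7-C3 at 1.74 Å at the transition state. The forecast of 2.20 Å for C7-C3 came out 0.46 Å too long.

And the carbon-oxygen bond of the bridge? For this bond the computed geometry gives C9-O4 at 1.45 Å at the reactant end of the path and C9-O4 at 2.27 Å at the transition state. The forecast of 2.00 Å for C9-O4 came out 0.27 Å too short.

A distance alone leaves a question open: how much of each bond's change has happened at the saddle point? By bond order is meant the Wiberg bond order in the IAO basis, by charge the IAO charge, at B3LYP-D3(BJ)/def2-SVP. The calculation has C7-C3 with a bond order of 0.63 at the transition state and C9-O4 with a bond order of 0.23. Measured as progress, C7-C3 stands at 33% of its change in bond order, and C9-O4 stands at 74% of its change in bond order. The forecast that C7-C3 would be the more advanced, with C9-O4 lagging and staying the shorter, does not hold.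

Is the saddle point lopsided or balanced overall? On average the two breaking bonds stand at 54% of their change in bond order, and the blind forecast that the transition state would be central holds: this is a central transition state.

Which of the two bonds moves ahead along the path? Along the path C9-O4 changes before C7-C3. Is there a stop on the way, some intermediate between the two breakings? The path runs in one stage.

What of the ring bonds that carry the new diene? The saddle structure shows C7-C1 with a bond order of 1.24 at the transition state, C8-C9 with a bond order of 1.44 and C1-C8 with a bond order of 1.45. The departing fragment has O4-C3 with a bond order of 1.44.

Does charge shift on the departing oxygen? The calculation assigns O4 with a charge of -0.35 e at the reactant end of the path and O4 with a charge of -0.47 e at the transition state. The carbon bonded to it has C3 with a charge of 0.51 e at the reactant end of the path and C3 with a charge of 0.53 e at the transition state.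

That leaves the heights. Now to the energies: what follows is free energy (low modes after Grimme, 1 M) at ωB97M-V/def2-TZVP on geometries from B3LYP-D3(BJ)/def2-SVP in the gas phase wherever nothing else is named, with each barrier counted from the minimum at the reactant end of the path. Where does the product side lie against the reactant? The step comes with a reaction energy in free energy (low modes after Grimme, 1 M) between the minima at the two ends of the path at ωB97M-V/def2-TZVP//B3LYP-D3(BJ)/def2-SVP in the gas phase that comes to -11.1 kcal/mol.

And how high is the pass between the two ends? With the saddle point and the minima on both sides kept as optimised at B3LYP-D3(BJ)/def2-SVP, the barrier in free energy (low modes after Grimme, 1 M) above the minimum at the reactant end of the path in the gas phase comes to 28.4 kcal/mol at B3LYP-D3(BJ)/def2-SVP, 37.0 kcal/mol at M06-2X/6-311+G(d,p), 38.8 kcal/mol at M06-2X/6-31G(d), 37.4 kcal/mol at M06-2X/def2-TZVP and 36.6 kcal/mol at ωB97M-V/def2-TZVP. The blind forecast of 29.0 kcal/mol for the barrier in free energy (low modes after Grimme, 1 M) above the minimum at the reactant end of the path at ωB97M-V/def2-TZVP//B3LYP-D3(BJ)/def2-SVP in the gas phase came out 7.6 kcal/mol too low.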